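`[CH:9]#[N+:1][CH2-:2].CS[CH:4]=[CH2:5]`

Two carbon-carbon bonds have to be made: C9-C5 forms and C2-C4 forms. Nothing on the list of drawn bonds breaks. The partners are `[CH:9]#[N+:1][CH2-:2]`, a chain of three atoms in which N1 carries the formal positive charge and the methylene carbon C2 the formal negative one, and `CS[CH:4]=[CH2:5]`, an alkene whose carbon C4 bears the methylsulfanyl group while C5 is the unsubstituted methylene end.

What does the product look like? In `CS[C@@H:4]1[CH2:2][N:1]=[CH:9][CH2:5]1` the three atoms C9, N1 and C2 and the two alkene carbons make up a five-membered ring. C9 is joined to C5, and C2 is joined to C4, the carbon that keeps the sulfur substituent. The alkene bond C5-C4 drops to a single bond. N1 and C9 are left with a double bond between them.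

That leaves the questions which the drawings do not settle. Where on the way from reactants to ring does the top of the energy profile lie? How long are the two new bonds there, and how do they stand against each other? Does the path go through in one piece?

Two conventions come in here. For the bonds, bond orders are Wiberg bond orders in the IAO basis. For the energies, energies are given in electronic energy at B3LYP-D3(BJ)/def2-SVP in the gas phase, unless something else is named, and a barrier is counted from the complex of the two partners.

The place to look at is the top of the profile, with the two gaps between the partners, C9 to C5 and C2 to C4. In the calculation, at 36% of the stretch of the path in which the bonds change the electronic energy at B3LYP-D3(BJ)/def2-SVP in the gas phase is 12.3 kcal/mol above the complex of the two partners, with C9-C5 at 2.34 Å (bond order 0.29), C2-C4 at 2.46 Å (0.26).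

Is this point the saddle point itself? Along the computed path, the transition state comes at 36% of the stretch of the path in which the bonds change. As for its character, judged by how far the bond changes have come, the transition state is early.

How high is the climb, then? The reaction has a 12.3 kcal/mol barrier in electronic energy above the complex of the two partners at B3LYP-D3(BJ)/def2-SVP in the gas phase. Beside it stands a 13.8 kcal/mol barrier in electronic energy above the complex of the two partners at ωB97M-V/def2-TZVP//B3LYP-D3(BJ)/def2-SVP in the gas phase.

How do the two new bonds compare at the top? By their computed progress, C9-C5 and C2-C4 are about equally far along at the transition state.

Where does each bond pass the middle of its change? On the one side, C9-C5 reaches half of its change at 50% of the stretch of the path in which the bonds change. On the other side, C2-C4 reaches half of its change at 52% of that stretch.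

Is there any resting place between the saddle point and the ring? According to the computed profile, the path has a single stage.

What remains is the product end, where the thing to look at is the same pair of contacts, now as ring bonds, and the energy of the closing ring. Close to the end of the stretch, at 99% of the stretch of the path in which the bonds change the electronic energy at B3LYP-D3(BJ)/def2-SVP in the gas phase is 50.6 kcal/mol below the complex of the two partners, with C9-C5 at 1.61 Å (bond order 0.97), C2-C4 at 1.75 Å (0.92).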